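`C/[N:4]=[N+:1](\C)[N-:9]C(=O)C(F)(F)F.COC(=O)[CH:6]=[CH2:2]`

Reading the drawing: in `C/[N:4]=[N+:1](\C)[N-:9]C(=O)C(F)(F)F`, N4 carries a methyl group, N1 carries a methyl group and the formal positive charge, and N9 carries the trifluoroacetyl group and the formal negative charge. The alkene has a methylene end, C2, and a substituted end, C6. Two bonds form, N4-C6 and N9-C2, and a five-membered ring closes. C6-C2 drops to a single bond and N4-N1 drops to a single bond.

The one change is the group on C6: methoxycarbonyl in `[CH2:2]=[CH:6]C(=O)OC`, cyclopropyl in `C=CC1CC1`. That group sits directly on an atom that gains a bond.

The forecaster reasoned that the ester group would withdraw electron density from the alkene and lower its unoccupied orbital. The forecaster thought the dipole's reactivity would come mainly from its own occupied orbital meeting that unoccupied one. The forecaster judged that the cyclopropyl group would be a weak donor and would leave the alkene essentially unactivated. The forecaster concluded that the ester member would have the lower barrier, and it guessed a size for the gap.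

Unless something else is named, an energy here is an electronic energy at ωB97M-V/def2-TZVP on geometries from B3LYP-D3(BJ)/def2-SVP in the gas phase, and a barrier is counted from the separated molecules. On direction, the blind forecast that the methoxycarbonyl member would have the lower barrier holds: the barrier in electronic energy above the separated molecules at ωB97M-V/def2-TZVP//B3LYP-D3(BJ)/def2-SVP in the gas phase for the methoxycarbonyl member, 6.5 kcal/mol, is lower than that for the cyclopropyl member, 10.1 kcal/mol. The blind forecast of 3.0 kcal/mol for the gap by which the methoxycarbonyl member would lie below the other, both barriers taken in electronic energy above the separated molecules at ωB97M-V/def2-TZVP//B3LYP-D3(BJ)/def2-SVP in the gas phase, came out 0.6 kcal/mol too small, which counts as a hit. For this pair of alkenes, the barrier in electronic energy above the separated molecules at ωB97M-V/def2-TZVP//B3LYP-D3(BJ)/def2-SVP in the gas phase of the methoxycarbonyl member lies 3.6 kcal/mol below that of the cyclopropyl member.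

Now the transition states, one bond at a time. The methoxycarbonyl one is exo and s-trans, with the reacting atoms in a ring of five; the cyclopropyl one is exo, with a ring of five. Bond orders are Wiberg bond orders in the IAO basis, at B3LYP-D3(BJ)/def2-SVP.

At C6, where the group sits, the new bond is N4-C6. The two members are about the same in the mean share of their change in bond order that the two forming bonds have made and the share of its change in bond order that N4-C6 has made, all at the transition state.

Then the methylene end, where N9 meets C2. The share of its change in bond order that N9-C2 has made at the transition state of the methoxycarbonyl member, 44%, is larger than that at the transition state of the cyclopropyl member, 36%. At the transition state of the cyclopropyl member, N4-C6 and N9-C2 are about equally far along.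

How evenly do the two forming bonds change? The synchronicity at the transition state of the methoxycarbonyl member, 0.90, is smaller than that at the transition state of the cyclopropyl member, 0.97.

And where does the step end? The reaction energy in electronic energy between the separate, relaxed molecules of the two sides at ωB97M-V/def2-TZVP//B3LYP-D3(BJ)/def2-SVP in the gas phase for the cyclopropyl member, -44.4 kcal/mol, and that for the methoxycarbonyl member, -44.2 kcal/mol, are about the same.

Back to the barriers once more: the barrier in electronic energy above the separated molecules at B3LYP-D3(BJ)/def2-SVP in the gas phase for the cyclopropyl member, 2.4 kcal/mol, is higher than that for the methoxycarbonyl member, -1.4 kcal/mol.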